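`COCc1cccc(-[c:6]2[n:4][s:3][c:8](=O)[o:2]2)c1`

Notes to self on one five-membered ring, atoms C6, N4, S3, C8 and O2. C6 carries the aryl ring, and the methoxymethyl group stands meta to that link. C6 is bonded to N4 and O2, while C8 sits between S3 and O2 and bears the carbonyl oxygen.

The step as drawn: `COCc1cccc(-[c:6]2[n:4][s:3][c:8](=O)[o:2]2)c1>>COCc1cccc([C:6]#[N+:4][S-:3])c1.O=[C:8]=[O:2]`.

As drawn, from left to right, this step is a loss of carbon dioxide from a 1,3,4-oxathiazol-2-one to a nitrile sulfide.

Two ring bonds break, C6-O2 and S3-C8. C8-O2 rises to a double bond, and the product side draws C6-N4 as a triple bond. The chain of C6, N4 and S3 stays behind on the aryl ring.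

Start with the end point. The forecaster reasoned that carbon dioxide would be the driving force. It thought that this gain would be bought dearly. The nitrile sulfide was expected to be a high-energy dipole with a weak nitrogen-sulfur bond and separated charges. The ring should also have a reasonably stabilised thiocarbonate-like array to give up. The forecaster concluded that the electronic energy change would be uphill.

Then the climb. The forecaster pictured both bonds stretching in one cyclic transition state. The aryl ring on C6 should conjugate with the developing carbon-nitrogen triple bond and lower the barrier somewhat. The methoxymethyl group should change little from its meta position. The weaker S3-C8 bond might lengthen ahead of C6-O2 and soften the cost a little.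

Now the numbers. The level is ωB97M-V/def2-TZVP//B3LYP-D3(BJ)/def2-SVP in the gas phase and the energies are given in electronic energy, unless something else is named; a barrier is counted from the reactant at its lowest located minimum.

The saddle point stands at a barrier of 41.2 kcal/mol in electronic energy above the reactant at its lowest located minimum at ωB97M-V/def2-TZVP//B3LYP-D3(BJ)/def2-SVP in the gas phase. The blind forecast of 35.0 kcal/mol for the barrier in electronic energy above the reactant at its lowest located minimum at ωB97M-V/def2-TZVP//B3LYP-D3(BJ)/def2-SVP in the gas phase lies 6.2 kcal/mol under the calculated value.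

From where is that counted? A second starting point exists, and counting from it gives a barrier of 41.2 kcal/mol in electronic energy above the minimum at the reactant end of the path at ωB97M-V/def2-TZVP//B3LYP-D3(BJ)/def2-SVP in the gas phase.

Next, the level of theory. With the saddle point and the minima on both sides kept as optimised at B3LYP-D3(BJ)/def2-SVP, the barrier in electronic energy above the reactant at its lowest located minimum in the gas phase comes to 33.6 kcal/mol at B3LYP-D3(BJ)/def2-SVP, 34.1 kcal/mol at B3LYP-D3(BJ)/6-31G(d), 37.8 kcal/mol at ωB97X-D/6-311+G(d,p), 40.3 kcal/mol at ωB97X-D/def2-SVP and 41.2 kcal/mol at ωB97M-V/def2-TZVP.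

Step by step, going from B3LYP-D3(BJ)/def2-SVP to B3LYP-D3(BJ)/6-31G(d)//B3LYP-D3(BJ)/def2-SVP, in electronic energy in the gas phase, moves the barrier, counted from the reactant at its lowest located minimum, by 0.4 kcal/mol, which counts as about the same. Switching the functional, going from B3LYP-D3(BJ)/def2-SVP to ωB97X-D/def2-SVP//B3LYP-D3(BJ)/def2-SVP, in electronic energy in the gas phase, raises the barrier, counted from the reactant at its lowest located minimum, by 6.7 kcal/mol. Switching the functional and the basis set, going from B3LYP-D3(BJ)/def2-SVP to ωB97X-D/6-311+G(d,p)//B3LYP-D3(BJ)/def2-SVP, in electronic energy in the gas phase, raises the barrier, counted from the reactant at its lowest located minimum, by 4.2 kcal/mol.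

Last, where the step leads. The path has a reaction energy in electronic energy between the minima at the two ends of the path at ωB97M-V/def2-TZVP//B3LYP-D3(BJ)/def2-SVP in the gas phase that comes to 17.3 kcal/mol. It also carries a reaction energy in electronic energy between the minima at the two ends of the path at B3LYP-D3(BJ)/def2-SVP in the gas phase that comes to 8.4 kcal/mol. The two sides show a reaction energy in electronic energy between the separate, relaxed molecules of the two sides at ωB97M-V/def2-TZVP//B3LYP-D3(BJ)/def2-SVP in the gas phase that comes to 21.9 kcal/mol. The blind forecast of 9.0 kcal/mol for the reaction energy in electronic energy between the separate, relaxed molecules of the two sides at ωB97M-V/def2-TZVP//B3LYP-D3(BJ)/def2-SVP in the gas phase lies 12.9 kcal/mol under the calculated value.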